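`C/[N:3]=[CH:9]/[C:6](C1CCC1)=[N+:1]=[N-:5]`

Is N3-N5 the bond you have to make in `C/[N:3]=[CH:9]/[C:6](C1CCC1)=[N+:1]=[N-:5]>>C[n:3]1[cH:9][c:6](C2CCC2)[n:1][n:5]1`, and which bond do you have to break? As drawn, from left to right, this step is a ring closure of an alpha-diazoimine to a 1,2,3-triazole. Read the two sides and you find one bond that forms, N3-N5, and none that breaks. What are you starting from? The reactant is an open chain. N3 carries a methyl group and a double bond to C9. C9 bears one hydrogen and a single bond to C6. C6 carries the cyclobutyl ring and the diazo group, in which N1 is the central nitrogen, with a formal plus charge, and N5 is the terminal nitrogen, with a formal minus charge. Which atoms meet? N3 and N5, the two ends of that chain of atoms. The new N3-N5 bond closes a five-membered ring of N3, C9, C6, N1 and N5. In the drawn triazole, N3-C9 and C6-N1 drop to single bonds and C9-C6 rises to a double bond. N3 now bears its methyl group and two ring bonds, and the formal charges are gone. Electronic energies in the gas phase, barriers from the reactant at its lowest located minimum; both levels on geometries from B3LYP-D3(BJ)/def2-SVP. This step's barrier is 9.7 kcal/mol at B3LYP-D3(BJ)/def2-SVP and 10.0 kcal/mol at B3LYP-D3(BJ)/def2-TZVP: it moves by +0.3 kcal/mol. That move has a median of +1.0 kcal/mol in its class (80 steps computed alike) and runs from +0.5 kcal/mol to +1.3 kcal/mol in eight of ten: this step lies under the lower end of that span. For a next step of this class computed alike, add the class's median to its barrier at B3LYP-D3(BJ)/def2-SVP and allow 0.5 kcal/mol either way for the barrier at B3LYP-D3(BJ)/def2-TZVP: the sum lay that near in eight of ten or more of the steps counted. Taken as it is, this step's barrier at B3LYP-D3(BJ)/def2-SVP misses the one at B3LYP-D3(BJ)/def2-TZVP by 0.3 kcal/mol; with the median added it reads 10.7 kcal/mol and misses by 0.7 kcal/mol: outside the allowance; here the barrier at B3LYP-D3(BJ)/def2-SVP taken as it is lies nearer than the sum. This step is one of the 80 steps counted.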